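As drawn, the diene `[CH2:5]=[CH:6]/[CH:2]=[CH:4]/C#N` carries a cyano group on C4, one terminus of its four-carbon chain, while the other terminus, C5, is an unsubstituted methylene end. Between them stand C2 and C6. The partner `CN1C(=O)[CH:8]=[CH:7]C1=O` is a five-membered imide ring with a methyl group on nitrogen; its ring alkene carbons C7 and C8 each sit next to a carbonyl group. With labels the step reads `N#C/[CH:4]=[CH:2]/[CH:6]=[CH2:5].CN1C(=O)[CH:8]=[CH:7]C1=O>>CN1C(=O)[C@H:8]2[CH2:5][CH:6]=[CH:2][C@H:4](C#N)[C@H:7]2C1=O`. Two new bonds are needed to reach the product `CN1C(=O)[C@H:7]2[C@H:8]([CH2:5][CH:6]=[CH:2][C@@H:4]2C#N)C1=O`: C5-C8 forms and C4-C7 forms. In the same step C5-C6, C2-C4 and C8-C7 each drop to a single bond, and C6-C2 rises to a double bond. The product holds a new six-membered carbocycle fused to the imide ring, with the cyano group on the carbon next to a ring junction. At the saddle point the reacting atoms form a ring of six atoms, and the arrangement located is the exo one.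

How high is the barrier for this step, and how does the number depend on the level chosen for the energy? All stationary points were optimised at B3LYP-D3(BJ)/def2-SVP in the gas phase, and every other level enters as a single point on those structures. As to convention, barriers are counted from the separated molecules; unless something else is named they are given in electronic energy, in the gas phase, at B3LYP-D3(BJ)/def2-SVP. For the geometry's own level the calculation gives a barrier of 10.8 kcal/mol in electronic energy above the separated molecules at B3LYP-D3(BJ)/def2-SVP in the gas phase, accompanied by a reaction energy of -41.5 kcal/mol in electronic energy between the separate, relaxed molecules of the two sides at B3LYP-D3(BJ)/def2-SVP in the gas phase.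

What does the same functional name without its added term return? The single points yield a barrier of 21.7 kcal/mol in electronic energy above the separated molecules at B3LYP/def2-SVP//B3LYP-D3(BJ)/def2-SVP in the gas phase, and with it a reaction energy of -32.1 kcal/mol in electronic energy between the separate, relaxed molecules of the two sides at B3LYP/def2-SVP//B3LYP-D3(BJ)/def2-SVP in the gas phase. Set against the geometry's own level, in electronic energy in the gas phase, the change from B3LYP-D3(BJ)/def2-SVP to B3LYP/def2-SVP//B3LYP-D3(BJ)/def2-SVP raises the barrier, counted from the separated molecules, by 10.8 kcal/mol.

The remaining level for this saddle point has a different name but the same basis set. Here the computed values are a barrier of 15.1 kcal/mol in electronic energy above the separated molecules at ωB97X-D/def2-SVP//B3LYP-D3(BJ)/def2-SVP in the gas phase and a reaction energy of -50.6 kcal/mol in electronic energy between the separate, relaxed molecules of the two sides at ωB97X-D/def2-SVP//B3LYP-D3(BJ)/def2-SVP in the gas phase. Against the starting level, in electronic energy in the gas phase, the change from B3LYP-D3(BJ)/def2-SVP to ωB97X-D/def2-SVP//B3LYP-D3(BJ)/def2-SVP raises the barrier, counted from the separated molecules, by 4.3 kcal/mol. Outside that comparison, ωB97M-V/def2-TZVP, which benchmarks usually find more accurate, gives this step a barrier of 17.7 kcal/mol and a reaction energy of -44.2 kcal/mol on the same geometries.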